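`C[C:7]#[N+:3][CH2-:2].C/[CH:4]=[CH:1]\OC(F)(F)F`

Bonds to make, none to break as drawn: C7-C1 and C2-C4, starting from `C[C:7]#[N+:3][CH2-:2].C/[CH:4]=[CH:1]\OC(F)(F)F>>C[C:7]1=[N:3][CH2:2][C@H:4](C)[C@@H:1]1OC(F)(F)F`. The step drawn here, read from left to right, is a 1,3-dipolar cycloaddition of a nitrile ylide to an alkene.

Notes on the ylide: it is a three-atom chain running C7, N3, C2. C7 carries a methyl group and is triple-bonded to N3. N3 has the formal plus charge, and C2, a methylene end, has the formal minus charge. On the alkene, the double-bond carbons are C1 and C4. C1, the new partner of C7, bears one hydrogen and the oxygen of a trifluoromethoxy group. C4, the new partner of C2, bears one hydrogen and a methyl group. That methyl group and the oxygen are drawn cis across the double bond. C1-C4 drops to a single bond. In the product, C7 and N3 are joined by a double bond, and the formal charges are gone. The product has a five-membered ring of C7, N3, C2, C4 and C1. C1 and C4 are both drawn as stereocentres, each with a defined configuration.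

The zero of every barrier is the separated molecules; a solvent model enters by single points alone, on the geometries optimised in the gas phase; the level is B3LYP-D3(BJ)/def2-SVP throughout, and the kind of energy is electronic. The barrier of this step is 5.0 kcal/mol in the gas phase, 5.9 kcal/mol in a conductor-like polarizable continuum model of toluene; that makes a shift of +0.9 kcal/mol. In the class as counted, 166 steps, this change of medium moves the barrier by +1.0 kcal/mol in the median; +0.5 kcal/mol to +1.5 kcal/mol covers eight of ten steps; this step, itself counted, lies within that span. Should a further step of the class come up, the estimate of the barrier in the conductor-like model of toluene is the value in the gas phase plus 1.0 kcal/mol; that estimate has a margin of 0.5 kcal/mol, the span's greatest distance from the median; the margin is as wide as the shift scatters in the class and says nothing of a model's accuracy. For the step at hand, 5.0 kcal/mol plus 1.0 kcal/mol gives 6.0 kcal/mol, beside 5.9 kcal/mol computed in the conductor-like model of toluene; the gap, 0.1 kcal/mol, lies inside the margin; had nothing been added, 0.9 kcal/mol would lie between the two.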